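Let us begin with the drawing on the board: `c1cc(ccc1-c1ccnc(C)c1)NC([C@H:8](CCCC)c1cccc(c1)C)=O.[N:6]1([O:9])C(c2ccccc2C1=O)=O>>CCCC[C:8](C(Nc1ccc(-c2cc(C)ncc2)cc1)=O)c1cccc(C)c1.c12ccccc2C(=O)[N:6](C1=O)[OH:9]`. On the left stand the substrate and the phthalimide oxyl. In the substrate, C8 carries H8, a butyl chain, the amide carbonyl carbon and a methyl-substituted aryl ring. The amide nitrogen is bonded to an aryl ring, and that ring carries a methylpyridine ring. In the phthalimide oxyl, O9 is bonded to N6, and N6 stands between two carbonyl groups. Across the arrow, the C8-H8 bond breaks and the H8-O9 bond forms. This is a hydrogen atom transfer to the phthalimide N-oxyl radical.

What would somebody reason from this drawing alone? The forecaster had the structures, the bonds that change, the method and the questions, but no number. The forecaster reasoned that the radical at C8 would spread into the aryl ring and, to a lesser degree, into the amide group. It reasoned that the C8-H8 bond should be considerably weaker than an ordinary tertiary one. The forecaster judged the oxyl radical to be electrophilic. It reasoned that C8 could support partial positive charge at the saddle point. The adjacent carbonyl was thought to work mildly against this help. Planarisation at C8 should cost something. The approach of the imide past the aryl, butyl and amide groups should cost something too. Some attraction between the partners would be lost at the geometry of a nearly linear transfer. From these effects the forecaster inferred a value for the barrier. The hydrogen was expected near the middle. The forecaster reasoned that an oxygen-hydrogen bond would be naturally shorter than a carbon-hydrogen bond. The C8-H8 distance should then be somewhat longer than the H8-O9 distance.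

Now the calculation. Before we write an energy on the board, we fix the convention: the scale is gas-phase electronic energy, from the partners' complex. OrbMol v2 (a neural network potential) gave both geometries and energies. The potential was fitted to ωB97M-V with def2-TZVPD. A small network taught on like steps at the potential's target DFT level corrected the electronic energies.

How high is the climb? For this transfer we write down a barrier of 23.1 kcal/mol. The blind guess of 13.0 kcal/mol for the barrier ended up 10.1 kcal/mol too low. For the balance between the two sides, we note a reaction energy of 7.6 kcal/mol from one end of the path to the other, the products staying together as one complex. One conformer and arrangement of the partners was followed, and a lower one is not ruled out.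

We also look at the oxyl group, where O9 is bonded to N6. We set three pictures of that bond side by side: an N6-O9 distance of 1.25 Å at the start of the path, an N6-O9 distance of 1.32 Å at the saddle point and an N6-O9 distance of 1.37 Å at the product end.

Then we take the bond that breaks. The substrate has C8-H8 measuring 1.09 Å at the start of the path, and the saddle point has C8-H8 measuring 1.31 Å in the transition state. The forecast of 1.28 Å for C8-H8 was 0.03 Å too short.

Then we take the bond that forms. The product has an H8-O9 length of 0.97 Å at the product end, and the saddle point has an H8-O9 length of 1.23 Å in the transition structure. The forecast of 1.24 Å for H8-O9 was 0.01 Å too long. Zero-point energy is missing from the electronic energies, while a hydrogen moves in this step.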